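`C=[C:1]1C[C@@:2]1(O)/[CH:4]=[NH+:5]\[CH-:7]C`

A: The bookkeeping comes down to two sigma bonds. C7-C1 forms, and C2-C1 breaks. Here is the reactant with its labels: `C=[C:1]1C[C@@:2]1(O)/[CH:4]=[NH+:5]\[CH-:7]C`.

B: Let me read it. C1 and C2 are neighbours in a three-membered ring. C1 carries the exocyclic methylene group, and C2 carries the hydroxyl group and the side chain. That chain runs from C4 to N5 to C7, with a formal positive charge on N5 and a formal negative charge on C7.

A: Yes, and C7 also bears a methyl group. The product is `C=[C:1]1C[C:2](O)=[CH:4][NH:5][CH:7]1C`. C7 is joined to C1 and C1 is cut from C2, so the small ring opens into a six-membered ring. N5 ends up uncharged.

B: And in the drawings C2-C4 rises to a double bond and C4-N5 drops to a single bond, while N5 keeps its hydrogen. What is open, then? Where does the transition state lie along the path? How high is it? Does the path pause anywhere between the two ends? And how do the new bond and the old bond stand at the two ends of the stretch?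

A: Conventions before numbers: the level is B3LYP-D3(BJ)/def2-SVP in the gas phase and the energies are given in electronic energy, unless something else is named; a barrier is counted from the minimum at the reactant end of the path. Further, the bond orders are of Wiberg's kind, in the IAO basis and the charges are IAO charges.

B: Start at the reactant end. What I look at there is the distance from C7 to C1, and whether the ring bond still has its full order.

A: In the calculation, at 3% of the stretch of the path in which the bonds change the electronic energy at B3LYP-D3(BJ)/def2-SVP in the gas phase is 12.9 kcal/mol above the minimum at the reactant end of the path, with C7-C1 at 2.71 Å (bond order 0.08), C2-C1 at 1.51 Å (0.91).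

B: Now the saddle point. Where on the stretch is it?

A: On that, the transition state lies at 30% of the stretch of the path in which the bonds change. As a verdict, judged by how far the bond changes have come, the transition state is early.

B: And the height?

A: The path itself has a barrier of 17.0 kcal/mol in electronic energy above the minimum at the reactant end of the path at B3LYP-D3(BJ)/def2-SVP in the gas phase. A single-point energy on the same geometries gives a barrier of 16.8 kcal/mol in electronic energy above the minimum at the reactant end of the path at ωB97M-V/def2-TZVP//B3LYP-D3(BJ)/def2-SVP in the gas phase.

B: Is there any intermediate on the way?

A: As for the shape, the path runs in one stage.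

B: Then the two bonds themselves. At which place does each one pass its midpoint?

A: For the new bond, C7-C1 reaches half of its change at 45% of the stretch of the path in which the bonds change. For the ring bond, C2-C1 reaches half of its change at 58% of that stretch.

B: That leaves the product end. The same two distances are what to look at there, plus the energy against the starting minimum.

A: The computed path shows that at 99% of the stretch of the path in which the bonds change the electronic energy at B3LYP-D3(BJ)/def2-SVP in the gas phase is 39.8 kcal/mol below the minimum at the reactant end of the path, with C7-C1 at 1.60 Å (bond order 0.95), C2-C1 at 2.12 Å (0.08).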